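`C=CC[N+:2](=[CH2:5])[O-:3].CC(=O)O[CH:6]=[CH2:9]`

Question: in the step drawn here, which bonds change between which labelled atoms, what stands at the reacting atoms, and how high is the barrier?

An allyl group sits on the nitrogen N2, next to the methylene end C5 and the oxygen O3, and an acetate oxygen sits on C6, whose neighbour C9 is the methylene end of a vinyl group: `C=CC[N+:2](=[CH2:5])[O-:3].CC(=O)O[CH:6]=[CH2:9]>>C=CC[N:2]1[CH2:5][CH2:9][C@@H:6](OC(C)=O)[O:3]1`. The step drawn here, read from left to right, is a 1,3-dipolar cycloaddition of a nitrone to an alkene.

The nitrone `C=CC[N+:2](=[CH2:5])[O-:3]` carries a formal positive charge on N2 and a formal negative charge on O3. N2 is bonded to the allylic carbon by a single bond, to C5 by a double bond and to O3 by a single bond. The double bond of the allyl group stands one carbon away from N2 and takes no part in the drawn change. The alkene `[CH2:9]=[CH:6]OC(C)=O` is vinyl acetate, with a double bond between C6 and C9. C6 bears one hydrogen beside the acetate oxygen, and C9 bears two hydrogens.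

Two bonds form. C5-C9 joins the methylene end of the nitrone to the methylene end of the alkene, and O3-C6 joins the charged oxygen to the carbon that bears the acetate group. C5-N2 drops to a single bond, and C9-C6 drops to a single bond. At the saddle point the reacting atoms form a ring of five atoms, and the shape is exo.

The product `C=CC[N:2]1[CH2:5][CH2:9][C@@H:6](OC(C)=O)[O:3]1` holds a new five-membered ring of N2, C5, C9, C6 and O3, and it carries no formal charges. N2 still bears the allyl group, and C6 is a stereocentre that bears O3, the acetate oxygen and one hydrogen.

Barriers from the separated molecules, in electronic energy, in the gas phase, on geometries optimised at B3LYP-D3(BJ)/def2-SVP. -7.8 kcal/mol: by so much this step's barrier moves from B3LYP/def2-SVP, 13.5 kcal/mol, to B3LYP-D3(BJ)/def2-SVP, 5.7 kcal/mol. Over 299 steps of the class, computed alike, that change has a median of -8.6 kcal/mol; its middle eight tenths run from -10.1 kcal/mol to -7.3 kcal/mol: this step lies inside that span. For a next step of this class computed alike: add the class's median to the barrier at B3LYP/def2-SVP and allow for 1.5 kcal/mol: so near the sum came to the barrier at B3LYP-D3(BJ)/def2-SVP in eight of ten or more of these steps. On this step itself 13.5 kcal/mol with the median added gives 4.9 kcal/mol, 0.8 kcal/mol from the 5.7 kcal/mol at B3LYP-D3(BJ)/def2-SVP: within that allowance.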